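`C[C:6]#[CH:5].C1CCC([S:2][OH:4])C1>>C/[CH:6]=[CH:5]/[S@:2](C1CCCC1)=[O:4]`

`C[C:6]#[CH:5].c1cc([S:2][OH:4])ccn1>>C/[CH:6]=[CH:5]/[S@:2](c1ccncc1)=[O:4]`

The two reactions drawn here belong to one class: read from left to right, each is a syn addition of a sulfenic acid to an alkyne over five centres, giving the vinyl sulfoxide.

Both the cyclopentyl member and the 4-pyridyl member start from the same alkyne, propyne, whose terminal carbon C5 carries one hydrogen and whose inner carbon C6 carries the methyl group. The partner in each is a sulfenic acid: a sulfur, S2, bonded to a hydroxyl oxygen, O4, whose hydrogen is H4. The named atoms do the same job in both reactions. Two bonds form and one breaks: C6-H4 forms, C5-S2 forms and O4-H4 breaks. C6-C5 is drawn triple in the alkyne and double in the product, and the sulfur-oxygen bond is drawn single in the acid and double in the product. The one group that is changed is the ring on S2, and S2 is an atom that gains a bond. In the cyclopentyl member this group is a saturated five-membered carbon ring, joined to S2 through one ring carbon. In the 4-pyridyl member it is a pyridine ring, six-membered with one nitrogen, joined to S2 through the ring carbon opposite that nitrogen. Each product is a vinyl sulfoxide: C5 carries S2 and one hydrogen, C6 carries the former H4 and the methyl group, and S2 keeps its ring and O4. The methyl group and S2 are drawn trans across the double bond.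

The geometries come from B3LYP-D3(BJ)/def2-SVP for both kinds of energy, the harmonic frequencies from the same level; the level and the medium stay the same throughout: B3LYP-D3(BJ)/def2-SVP, in the gas phase; gaps of 1.0 kcal/mol or less are left uncalled; a barrier means, for both members, the height above the separated molecules; a zero-point-corrected energy holds the electronic energy and the zero-point energy of the harmonic vibrations.

In electronic energy one finds a barrier of 11.1 kcal/mol for the cyclopentyl member and of 12.4 kcal/mol for the 4-pyridyl member; the cyclopentyl member's is the lower by 1.3 kcal/mol.

In the zero-point-corrected energy the barrier is 9.9 kcal/mol for the cyclopentyl member and 10.9 kcal/mol for the 4-pyridyl member: the two lie 1.0 kcal/mol apart, too close to call.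

The cyclopentyl member's barrier moves by -1.2 kcal/mol from electronic energy to the zero-point-corrected energy, the 4-pyridyl member's by -1.5 kcal/mol; the gap, the 4-pyridyl member's barrier less the cyclopentyl member's, goes from +1.3 kcal/mol to +1.0 kcal/mol: a move of 0.3 kcal/mol.

Among 208 counted pairs that 166 reactions of the class form, barriers move by 1.3 kcal/mol in the median, gaps by 0.2 kcal/mol, each taken without its sign; in eight of ten pairs the gap moves by 0.4 kcal/mol at most; counted over the 96 pairs whose gap is called in electronic energy: the same order in the zero-point-corrected energy in 91, the other order in none, too close to call in 5; the count holds this pair too.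

For a further pair of this class, the gap in electronic energy stands for the gap in the zero-point-corrected energy, give or take 0.4 kcal/mol in eight cases of ten; a single barrier is another matter: its median move, 1.3 kcal/mol, is at least twice the gap's, 0.2 kcal/mol; what is counted is how the change of the kind of energy carries through a pair, not the error of the harmonic treatment.

This pair's gap moves by 0.3 kcal/mol, within the 0.4 kcal/mol that eight of ten keep; and the order that is called in electronic energy cannot be called in the zero-point-corrected energy.

How often such an estimate holds was counted on some computed cases of the class; for further cases it may hold less often.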